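One bond has to be made and two have to be broken in `CC(C)C[C:6]1([C:7](=O)[N-:4][Cl:3])CCC1>>CC(C)C[C:6]1([N:4]=[C:7]=O)CCC1.[Cl-:3]`: C6-N4 forms, C6-C7 breaks and N4-Cl3 breaks. The step drawn here, read from left to right, is a Hofmann rearrangement of an N-haloamide anion to an isocyanate and a halide ion. The reactant holds a four-membered carbon ring. The ring atom C6 also carries an isobutyl group and C7, the carbonyl carbon. C7 is bonded to N4, and N4 is bonded to Cl3. The negative formal charge stands on N4 on the left of the arrow and on Cl3 on the right. On the right side C6 carries N4 in place of C7, C7-N4 rises to a double bond, and the oxygen stays on C7. Cl3 stands alone as an ion. The ring and the isobutyl group appear unchanged on both sides.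

Each of these changes can be followed along the computed path. Unless something else is named, an energy here is an electronic energy at B3LYP-D3(BJ)/ma-def2-SVP (with p functions on hydrogen) in a conductor-like polarizable continuum model of water and a barrier is counted from the minimum at the reactant end of the path; the geometries were optimised in that medium too. Also, by bond order is meant the Wiberg bond order in the IAO basis. Where do C6-N4, C6-C7 and N4-Cl3 stand at a point on the climb from the reactant end? 25% of the way along the stretch of the path in which the bonds change, the electronic energy at B3LYP-D3(BJ)/ma-def2-SVP (with p functions on hydrogen) in a conductor-like polarizable continuum model of water lies 11.7 kcal/mol above the minimum at the reactant end of the path; C6-N4 measures 2.22 Å (bond order 0.15), C6-C7 measures 1.65 Å (0.70), N4-Cl3 measures 2.31 Å (0.49).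

Where along that path does the transition state lie? 32% of the stretch of the path in which the bonds change lies before the transition state. At the transition state the three forming and breaking bonds stand, on average, at 41% of their change in bond order; under 40% counts as early and over 60% as late, so it is central; the per cent of the stretch measures something else, the place on the way.

How high does the transition state stand above the reactant end? The calculation finds a barrier that comes to 12.7 kcal/mol above the minimum at the reactant end of the path, in electronic energy at B3LYP-D3(BJ)/ma-def2-SVP (with p functions on hydrogen) in a conductor-like polarizable continuum model of water. Beside it stands a barrier that comes to 20.2 kcal/mol above the minimum at the reactant end of the path, in electronic energy at ωB97M-V/def2-TZVP//B3LYP-D3(BJ)/ma-def2-SVP (with p functions on hydrogen) in a conductor-like polarizable continuum model of water.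

At the transition state, how do the three drawn bonds stand against one another? At the transition state, N4-Cl3 is further along than C6-C7, and C6-C7 is further along than C6-N4 at the transition state.

And along the path, do C6-N4, C6-C7 and N4-Cl3 change together or one after the other? Along the path N4-Cl3 changes before C6-N4, and along the path C6-N4 lags behind C6-C7. The path runs in one stage.

At what place on the path does each of these bonds pass the midpoint of its change? N4-Cl3 is half changed at 26% of the stretch of the path in which the bonds change, C6-C7 is half changed at 39% of that stretch, and C6-N4 is half changed at 55% of that stretch.

N4 carries C6-N4 and N4-Cl3, and C6 carries C6-C7. What do these three bonds look like on the far side of the transition state? 49% of the way along the stretch of the path in which the bonds change, the electronic energy at B3LYP-D3(BJ)/ma-def2-SVP (with p functions on hydrogen) in a conductor-like polarizable continuum model of water lies 5.5 kcal/mol above the minimum at the reactant end of the path; C6-N4 measures 1.99 Å (bond order 0.42), C6-C7 measures 1.90 Å (0.30), N4-Cl3 measures 2.64 Å (0.07). At 49% of that stretch the path is not yet at its end: the energy there lies 54.1 kcal/mol above the minimum at the product end of the path. The calculation gives a -48.6 kcal/mol reaction energy between the minima at the two ends of the path, in electronic energy at B3LYP-D3(BJ)/ma-def2-SVP (with p functions on hydrogen) in a conductor-like polarizable continuum model of water. On the same geometries the more reliable ωB97M-V/def2-TZVP gives this step a reaction energy of -40.1 kcal/mol.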